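Groups at the reacting atoms, straight off the drawing of `C#[C:3][CH:1](C)[C:2](N)=[O:5]>>C#[C:3][O:5]/[C:2](N)=[CH:1]\C`: C1 is a saturated carbon with a hydrogen and a methyl group on it, and it links two unsaturated neighbours, the alkyne through C3 and the primary amide through C2. What is called its class here: steps of two public data sets, computed anew, whose bonds form, break and change in order between the same elements and in the same pattern as this one's.

Now the atoms one at a time, for later me. The reactant is a small open-chain amide with no ring anywhere in it. C2 is the carbonyl carbon: it carries the amino group and a double bond to O5, and its third neighbour is C1. O5 has C2 as its one neighbour. C3 is the inner carbon of the alkyne. It has the terminal carbon on one side, joined by the triple bond, and C1 on the other, and the terminal carbon holds the alkyne's hydrogen. So C3 and the terminal carbon together are an ethynyl group sitting on C1, and the oxygen of the amide lies two bonds away from C1, through C2.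

The step takes that ethynyl group from carbon to oxygen. C1-C3 breaks and C3-O5 forms, which makes O5 an ether oxygen between C2 and C3. C1-C2 rises to a double bond, and C2-O5 drops to a single bond. C1 now has three neighbours: its hydrogen, its methyl group and C2. C2 bears the amino group and O5, and the product is drawn with the methyl group cis to O5 across the new double bond. The triple bond is drawn the same on both sides. At the saddle point C1, C2, O5 and C3 make up a ring of four atoms.

Both barriers are electronic energies in the gas phase, counted from the minimum at the reactant end of the path, on geometries from B3LYP-D3(BJ)/def2-SVP. The barrier of this step: 94.3 kcal/mol at M06-2X/def2-TZVP; 93.9 kcal/mol at ωB97M-V/def2-TZVP; the move, -0.4 kcal/mol. Over 241 steps of the class, computed alike, that change has a median of -0.4 kcal/mol; its middle eight tenths run from -1.3 kcal/mol to +0.7 kcal/mol: this step lies inside that span. The class's median move, -0.4 kcal/mol, is small: what counts on a next step of this class computed alike is the allowance: the barrier at M06-2X/def2-TZVP with the median added came within 1.1 kcal/mol of the barrier at ωB97M-V/def2-TZVP in eight of ten or more of these steps. For this step the sum is 93.9 kcal/mol and the barrier at ωB97M-V/def2-TZVP 93.9 kcal/mol: 0.0 kcal/mol apart, within the allowance; with nothing added the two barriers lie 0.4 kcal/mol apart; this step is itself among the 241 steps counted.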